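`C[C:8](C)=[N:2][CH:1]=[O:7].[H][H]`

The forecaster's first thought, on seeing the two structures side by side, is that the small molecule would add across the ends of the four-atom chain C8, N2, C1, O7. Let us put the drawn facts on the board before we follow that thought. We have `[H][H]` and `C[C:8](C)=[N:2][CH:1]=[O:7]`, and the product is `C[CH:8](C)/[N:2]=[CH:1]\[OH:7]`. C8-Ha forms, O7-Hb forms, and Hb-Ha breaks. To fix the names, partner A is `[H][H]`, which bears Hb and Ha, and partner B is `C[C:8](C)=[N:2][CH:1]=[O:7]`, which bears C1, N2, O7 and C8. The reacting atoms close a ring of six atoms at the transition state.

Now the forecast itself. The forecaster reasoned that a transfer of both hydrogens through such a ring would be easier than a direct addition across one double bond. It reasoned, too, that the climb should remain demanding, since the very strong bond between the two hydrogens would have to be stretched considerably before the new bonds repay the cost. The forecaster thought the oxygen end would help somewhat as a taker of a hydrogen arriving with partial positive character. The forecaster pictured the other hydrogen arriving at carbon with hydridic character. From this weighing the forecaster inferred its value for the barrier. For the geometry, the forecaster expected the bond between the hydrogens to be stretched beyond its resting length, and it expected the bond from oxygen to hydrogen to be partly made. The forecaster judged bond breaking and bond making to be about equally developed, and it thought the release of energy would be only moderate. On those two grounds it guessed a central transition state.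

We turn to the calculation, beginning with geometry. In partner A we start from an Hb-Ha distance of 0.76 Å at the reactant end of the path, and the optimised saddle point has an Hb-Ha distance of 0.91 Å at the transition state. The forecast of 1.05 Å for Hb-Ha came out 0.14 Å too long, which counts as a hit. At the oxygen end of the ring the saddle point shows an O7-Hb distance of 1.42 Å, on the way to an O7-Hb distance of 0.97 Å at the product end of the path. For this contact, the blind forecast of 1.35 Å for O7-Hb at the transition state came out 0.07 Å too short, which counts as a hit. The carbon end completes the ring with a C8-Ha distance of 1.70 Å. The motion across the top is marked by a single imaginary frequency of 1067i cm-1.

Next we ask how high the saddle point stands. We need a convention here: barriers are counted from the complex of the two partners; unless something else is named they are given in electronic energy, in the gas phase, at M06-2X/def2-TZVP//B3LYP-D3(BJ)/def2-SVP. With that settled, the computed path has a barrier in electronic energy above the complex of the two partners at M06-2X/def2-TZVP//B3LYP-D3(BJ)/def2-SVP in the gas phase that comes to 30.5 kcal/mol. On the height of the climb, the blind forecast of 42.0 kcal/mol for the barrier in electronic energy above the complex of the two partners at M06-2X/def2-TZVP//B3LYP-D3(BJ)/def2-SVP in the gas phase came out 11.5 kcal/mol too high. Across the whole step the calculation finds a reaction energy of -22.4 kcal/mol in electronic energy between the minima at the two ends of the path at M06-2X/def2-TZVP//B3LYP-D3(BJ)/def2-SVP in the gas phase.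

What remains is where along the path the saddle point lies. A word on the measures we use: the bond orders are of Wiberg's kind, in the IAO basis and the charges are IAO charges, at B3LYP-D3(BJ)/def2-SVP. Bond by bond, Hb-Ha has covered 42% of the way to its product bond order at the transition state, while O7-Hb has covered 33% of the way to its product bond order and C8-Ha has covered 28% of the way to its product bond order. Over the ring, on average the three forming and breaking bonds stand at 34% of their change in bond order. As to the place of the saddle point, the blind forecast that the transition state would be central does not hold: the transition state is early.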